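Which bonds have to be made and broken in `[F:5][C:6][F:2].CO[C:1]#[C:8]C(F)(F)F>>CO[C:1]1=[C:8](C(F)(F)F)[C:6]1([F:5])[F:2]`, and what do the atoms at those bonds bear on each side of the arrow?

The step drawn here, read from left to right, is an addition of a singlet carbene to an alkyne (a cyclopropene forms).

Two bonds have to be made, C6-C1 and C6-C8, and both end on the same carbon atom of the carbene. None has to be broken outright. C1-C8 is drawn as a triple bond in the alkyne and drops to a double bond in the product. The carbene is difluorocarbene, a neutral molecule with no formal charge, in which C6 has two bonds, one to F5 and one to F2. In the alkyne, the two ends of the triple bond carry different groups. C1 bears a methoxy group, attached through its oxygen atom, and C8 bears a trifluoromethyl group, attached through its carbon atom. Neither alkyne carbon bears a hydrogen, and each has two neighbours on the left of the arrow. What is new in the product is a three-membered ring of C1, C8 and C6. In that ring C6 has four bonds and bears F5 and F2, while C1 and C8 each have three neighbours, the methoxy group on C1 and the trifluoromethyl group on C8.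

Both barriers start from the separated molecules; B3LYP-D3(BJ)/def2-SVP is the level of geometries, harmonic frequencies and energies alike; the gases are ideal, 1 atm each, 298.15 K; in this class two molecules meet at the saddle point.

Three terms lead from the electronic barrier to the free energy of activation: zero-point energy, thermal enthalpy, and minus the temperature times the entropy, each as a change.

On this step a correction of +12.7 kcal/mol links the electronic barrier, 2.6 kcal/mol, to the barrier in free energy, 15.3 kcal/mol.

By itself the entropy term is +12.3 kcal/mol: two molecules that moved freely are one unit at the saddle point, and that motion is now vibration.

The class is counted over 112 steps: their median correction is +11.8 kcal/mol, and four in five of them fall between +10.7 kcal/mol and +12.6 kcal/mol; the step told here lies over that range.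

The electronic barrier of a further step, raised by 11.8 kcal/mol, estimates the barrier in free energy; the margin, 1.1 kcal/mol, was enough for at least four in five counted steps.

On this step the rule predicts 14.4 kcal/mol, the calculation finds 15.3 kcal/mol, 0.9 kcal/mol away, inside the margin; the margin is the greater distance from the median to an end of the range, so a step past the end nearer the median may still fall inside it.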